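Four atoms make up the ring at the saddle point of `C=[CH:2][C:9](O)(N(C)N)[OH:3]>>C=[CH2:2].CN(N)[C:9](O)=[O:3]`: C2, C9, O3 and H3. In the reactant `C=[CH:2][C:9](O)([OH:3])N(C)N`, C9 carries four groups: the vinyl group through C2, the hydroxyl group of O3 with its hydrogen H3, a second hydroxyl group, and a nitrogen that bears a methyl group and an amino group.

What has to happen across that ring? H3 leaves O3 and ends on C2. The C2-H3 bond forms, O3-H3 breaks, C9-C2 breaks, and C9-O3 rises to a double bond. Two molecules come out of the one: `C=C` and `CN(N)C(=O)O`.

Where does the geometry of this saddle point come from? It was optimised at B3LYP-D3(BJ)/def2-SVP, and so were the minima on both sides. Every other level in this text is a single point on those geometries. Energies are given in electronic energy at B3LYP-D3(BJ)/def2-SVP in the gas phase, unless something else is named, and a barrier is counted from the minimum at the reactant end of the path.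

What does going to each of the other levels do to the barrier, and by how much? The first single point keeps the basis set of the geometry's own level and is B3LYP/def2-SVP. Going from B3LYP-D3(BJ)/def2-SVP to B3LYP/def2-SVP//B3LYP-D3(BJ)/def2-SVP, in electronic energy in the gas phase, moves the barrier, counted from the minimum at the reactant end of the path, by 0.1 kcal/mol, which counts as about the same. The second single point is M06-2X/def2-TZVP. Going from B3LYP-D3(BJ)/def2-SVP to M06-2X/def2-TZVP//B3LYP-D3(BJ)/def2-SVP, in electronic energy in the gas phase, raises the barrier, counted from the minimum at the reactant end of the path, by 6.0 kcal/mol. The third single point is ωB97M-V/def2-TZVP. Going from B3LYP-D3(BJ)/def2-SVP to ωB97M-V/def2-TZVP//B3LYP-D3(BJ)/def2-SVP, in electronic energy in the gas phase, raises the barrier, counted from the minimum at the reactant end of the path, by 4.8 kcal/mol.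

How high is the barrier itself at each level? The values come in the same order of levels, headed by the geometry's own. On the geometries optimised at B3LYP-D3(BJ)/def2-SVP, the saddle point's and those of the minima on both sides, the barrier in electronic energy above the minimum at the reactant end of the path in the gas phase comes to 58.0 kcal/mol at B3LYP-D3(BJ)/def2-SVP, 57.9 kcal/mol at B3LYP/def2-SVP, 64.0 kcal/mol at M06-2X/def2-TZVP and 62.8 kcal/mol at ωB97M-V/def2-TZVP.

What energy separates the two ends of the path at each level? The answers again take the same order. For the passage from the one molecule to the two, the calculation gives a reaction energy in electronic energy between the minima at the two ends of the path at B3LYP-D3(BJ)/def2-SVP in the gas phase that comes to -17.6 kcal/mol. Beside that stands a reaction energy in electronic energy between the minima at the two ends of the path at B3LYP/def2-SVP//B3LYP-D3(BJ)/def2-SVP in the gas phase that comes to -19.1 kcal/mol. Next comes a reaction energy in electronic energy between the minima at the two ends of the path at M06-2X/def2-TZVP//B3LYP-D3(BJ)/def2-SVP in the gas phase that comes to -13.1 kcal/mol. Then comes a reaction energy in electronic energy between the minima at the two ends of the path at ωB97M-V/def2-TZVP//B3LYP-D3(BJ)/def2-SVP in the gas phase that comes to -13.9 kcal/mol.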